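Four bonds to hydrogen have to be made or broken in `CCC[CH2:8][OH:1].C[C@H](C(F)F)[CH:5]=[O:6]>>CCC[CH:8]=[O:1].C[C@H](C(F)F)[CH2:5][OH:6]`: H8-C5 and H1-O6 form, H8-C8 and O1-H1 break. As drawn, from left to right, this step is an uncatalysed transfer of two hydrogens from an alcohol to a carbonyl group. The alcohol is `CCC[CH2:8][OH:1]`, a straight chain of four carbons with O1 at its end. C8 carries O1, H8, a second hydrogen and a propyl chain, and O1 carries H1. The carbonyl partner is `C[C@@H]([CH:5]=[O:6])C(F)F`. Its C5 carries one hydrogen and a double bond to O6, and its remaining bond goes to a stereocentre that bears a methyl group, a difluoromethyl group and a hydrogen. H8 passes from C8 to C5, and H1 passes from O1 to O6. The two hydrogens that leave come from neighbouring atoms, C8 and O1, and the two that arrive end on neighbouring atoms, C5 and O6. C8-O1 rises to a double bond. O1 ends as the carbonyl oxygen of `CCC[CH:8]=[O:1]`, butanal, with C8 bearing the propyl chain and one hydrogen. C5-O6 drops to a single bond. O6 ends as the hydroxyl oxygen of `C[C@@H]([CH2:5][OH:6])C(F)F`, with C5 bearing two hydrogens, the former H8 among them. The barriers told here are electronic energies, all at B3LYP-D3(BJ)/def2-SVP; each barrier stands above the separated molecules; nothing was optimised in a solvent model: the gas-phase geometries are kept, and the energy in such a model is computed on them as they are. The barrier of this step is 17.9 kcal/mol in a conductor-like polarizable continuum model of acetonitrile, 17.3 kcal/mol in the SMD (solvation model based on density) continuum model of acetonitrile; the shift with the change of model is -0.6 kcal/mol. Taking the 249 counted steps of the class together, the barrier shifts by a median of -0.8 kcal/mol, in eight of ten steps by -1.0 kcal/mol to -0.5 kcal/mol; this step, itself counted, lies within that span. When a further step of the class is taken up, the class's rule gives that step's barrier in the SMD model of acetonitrile as the one in the conductor-like model of acetonitrile less 0.8 kcal/mol, the margin being 0.3 kcal/mol (so far does the span reach from its median); what the margin covers is the shift's spread among the counted steps, not a model's error. Worked through for this step, 17.9 kcal/mol less 0.8 kcal/mol equals 17.1 kcal/mol; computed in the SMD model of acetonitrile, the barrier is 17.3 kcal/mol, a distance of 0.2 kcal/mol, inside the margin; without the 0.8 kcal/mol of the rule the gap is 0.6 kcal/mol. On the same geometries the more reliable ωB97M-V/def2-TZVP puts this step's gas-phase barrier 8.8 kcal/mol higher than B3LYP-D3(BJ)/def2-SVP does.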